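`[CH:5]#[N+:4][CH2-:1].[CH2:2]=[O:3]`

We write the two structures side by side and change one thing: the hydrogen on C5 becomes a methyl group. Here is the hydrogen member, `[CH:5]#[N+:4][CH2-:1].[CH2:2]=[O:3]>>[CH:5]1=[N:4][CH2:1][O:3][CH2:2]1`, and here is the methyl member, `C[C:5]#[N+:4][CH2-:1].[CH2:2]=[O:3]>>C[C:5]1=[N:4][CH2:1][O:3][CH2:2]1`. Everything else on the board stays as it is, including the partner `C=O`.

Let us read the drawing slowly. The chain runs C5, N4, C1, with a triple bond between C5 and N4, a positive formal charge on N4 and a negative one on C1. The partner brings C2 and O3, joined by a double bond. C5-C2 forms at one end of the chain, and C1-O3 forms at the other. C2-O3 drops to a single bond, and C5-N4 drops to a double bond. The products, `C1=NCOC1` and `CC1=NCOC1`, each hold a ring of five atoms.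

Where does the new group sit, then? It sits directly on C5, an atom that gains a bond in this step, and N4 stands between C5 and C1. That leaves us with some questions. What does the methyl group do to the barrier? What happens at C5 itself, and does anything reach C1 across N4? Where does the step end in each case?

Before any energy goes on the board, the level is ωB97M-V/def2-TZVP//B3LYP-D3(BJ)/def2-SVP in the gas phase and the energies are given in electronic energy, unless something else is named; a barrier is counted from the separated molecules. Now the barrier itself: from the hydrogen member to the methyl member the barrier in electronic energy above the separated molecules at ωB97M-V/def2-TZVP//B3LYP-D3(BJ)/def2-SVP in the gas phase goes down by 1.3 kcal/mol, from -1.7 kcal/mol to -3.0 kcal/mol.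

We turn to the two transition states, and for those the charges are IAO charges and the bond orders are of Wiberg's kind, in the IAO basis, at B3LYP-D3(BJ)/def2-SVP. Placed on the path, the transition state is early in both members. The methyl group stands on C5, and C5-C2 is the bond to ask about next. How far has it come? Then C1-O3, at the other end of the chain: how far has that one come, and what do C2 and O3 carry? On that whole set, the two members are about the same in the share of its change in bond order that C5-C2 has made, the share of its change in bond order that C1-O3 has made, the charge on C2 and the charge on O3, all at the transition state.

Now the chain atoms, beginning where the group stands: the charge on C5 at the transition state of the methyl member, 0.06 e, is more positive than that at the transition state of the hydrogen member, -0.09 e. Across N4, at the other end, the charge on C1 at the transition state of the methyl member, -0.17 e, is more negative than that at the transition state of the hydrogen member, -0.14 e.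

Where does each reaction arrive? Once the ring is closed, the reaction energy in electronic energy between the separate, relaxed molecules of the two sides at ωB97M-V/def2-TZVP//B3LYP-D3(BJ)/def2-SVP in the gas phase for the methyl member, -68.0 kcal/mol, is lower than that for the hydrogen member, -65.6 kcal/mol. We finish with one further pair of barriers: the barrier in electronic energy above the separated molecules at B3LYP-D3(BJ)/def2-SVP in the gas phase for the hydrogen member, -3.1 kcal/mol, is higher than that for the methyl member, -5.0 kcal/mol.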